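On seeing `c1cc2c([c:9](cn2C)[C@@H:8]2CCN=C(N2)N)cc1.O=C1c2ccccc2C([N:5]1[O:6])=O>>c1cc2[c:9]([C:8]3CCN=C(N3)N)cn(c2cc1)C.O=C1c2ccccc2C([N:5]1[OH:6])=O`, one would look first at C8, which the forecaster judged doubly activated. As drawn, the step is a hydrogen atom transfer to the phthalimide N-oxyl radical. The forecaster saw the drawings, the bonds that change, the method and what was asked, but no number.

The forecaster reasoned that C8 should behave like a benzylic carbon. It thought that the attachment to C9, at an electron-rich position of the indole, would give that character, and it expected the guanidine nitrogen on C8 to add a second activation. The radical at C8 was thought to spread into the indole pi system and to draw further stabilisation from the lone pair of the neighbouring nitrogen. The forecaster concluded that the C8-H8 bond should be unusually weak. It also argued that polar effects should help the step. An electrophilic oxyl would meet an electron-rich substrate, and charge would flow from the indole and amino groups toward the oxyl at the saddle point. The forecaster reasoned that this flow should lower the barrier.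

Two further points were expected to work against these gains. The forecaster assumed that the partners would lie well bound to each other in the reference arrangement, and it reasoned that some of this binding might be lost at the saddle point. It also expected that the carbon-hydrogen bond would need to align with the indole pi system.

For the geometry, the forecaster reasoned that a transfer releasing energy should have a somewhat early transition state. H8 should lie a little closer to C8 than a symmetric transfer would place it. The C8-H8 bond should stretch, and the forming H8-O6 bond should be long relative to its normal length.

The energy of the step comes next. Gas-phase electronic energy is meant, counted from the two partners' complex. OrbMol v2 (a neural network potential) supplied the energies and geometries. The potential aims to copy ωB97M-V with def2-TZVPD. The electronic energies were corrected by a small network trained on like steps at the potential's target DFT level. This step carries a 16.9 kcal/mol barrier. The blind guess of 10.0 kcal/mol for the barrier turned out 6.9 kcal/mol too low. Across the whole step, the computation returns a -5.5 kcal/mol reaction energy from the first minimum to the last, the products staying together as one complex. The start is one located arrangement of the partners, in one conformer, which need not be the lowest.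

Beside the transferred hydrogen, C9-C8 and N5-O6 differ between reactant and product. The computed lengths on the carbon side are C9-C8 at 1.51 Å at the reactant end of the path, C9-C8 at 1.47 Å in the transition structure and C9-C8 at 1.40 Å in the path's last minimum. On the oxyl side they are N5-O6 at 1.25 Å at the path's reactant end, N5-O6 at 1.32 Å in the transition state and N5-O6 at 1.36 Å at the path's product end.

The bonds to the hydrogen itself remain. The optimised structures put C8-H8 at 1.09 Å at the reactant end and C8-H8 at 1.25 Å at the transition state. The guess of 1.25 Å for C8-H8 proved right to the printed digit. Turning to oxygen, the calculation places H8-O6 at 1.00 Å at the path's end and H8-O6 at 1.35 Å at the saddle point. The guess of 1.29 Å for H8-O6 was 0.06 Å too short. Electronic energies include no zero-point energy, while a hydrogen moves in this step. Not drawn is a hydrogen bond at the end, from the former H8 to an imine nitrogen.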